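`C[Se@@:4](=[O:3])[CH2:9]/[CH:6]=[CH:5]/c1ccco1`

C5-O3 and C9-Se4 are the two bonds to keep an eye on in this step, the one to be made and the other to be broken: `C[Se@@:4](=[O:3])[CH2:9]/[CH:6]=[CH:5]/c1ccco1>>C[Se:4][O:3][C@H:5](c1ccco1)[CH:6]=[CH2:9]`.

As drawn, from left to right, this step is a [2,3]-sigmatropic rearrangement of an allylic sulfoxide or selenoxide (the Mislow-Evans type).

One molecule on each side, nothing else enters. The reactant is a selenoxide. Selenium, Se4, is a stereocentre as drawn and carries three groups: a methyl group, the oxygen O3, drawn doubly bonded to it, and the methylene carbon C9. C9 is joined to C6, and C5-C6 is drawn as a trans double bond. C5 bears one hydrogen and a furan ring, attached through the ring carbon next to the ring oxygen. C6 bears one hydrogen. Neither the methyl group nor the furan ring has an atom among the reacting atoms.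

The chain of reacting atoms reads O3, Se4, C9, C6, C5, and its two ends are the atoms that have to join. C5-O3 forms across that chain. C9-Se4 breaks, which takes the carbon chain off selenium at its methylene end. Se4-O3 drops to a single bond. C5-C6 drops to a single bond. C6-C9 rises to a double bond. At the saddle point the reacting atoms form a ring of five atoms.

What is new in the product is the link from carbon through oxygen to selenium: O3 joins C5 to Se4, and selenium keeps the methyl group and O3. C5 is now a stereocentre as drawn, with its hydrogen, the furan ring, O3 and a vinyl group built from C6 and C9, with C9 as a methylene end.

B3LYP-D3(BJ)/def2-SVP, gas phase, for energies, geometries and harmonic frequencies alike; in this class one molecule passes through the saddle point, and both barriers count from the reactant at its lowest located minimum.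

Vibrations keep half a quantum each even at absolute zero: the zero-point energy; its change on the way to the saddle point goes into the barrier.

In electronic energy 10.8 kcal/mol, with zero-point energy 10.0 kcal/mol: this reaction's correction comes to -0.8 kcal/mol.

Four in five of 114 counted reactions of the class show a correction from -1.0 kcal/mol to -0.5 kcal/mol, median -0.7 kcal/mol.

Among these reactions a correction of -0.7 kcal/mol brought the electronic barrier to the one with zero-point energy, within a margin of 0.3 kcal/mol, in at least four cases in five.

Here: 10.8 kcal/mol less 0.7 kcal/mol leaves 10.1 kcal/mol, against 10.0 kcal/mol computed: 0.1 kcal/mol apart, inside the margin. On the same geometries the more reliable ωB97M-V/def2-TZVP gives this step an electronic barrier of 19.3 kcal/mol.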